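Look first at the ring of `[O:6]=[c:5]1cnc(Cl)c[nH:1]1`: six atoms, two of them nitrogen. N1 carries H1 and stands directly beside C5, and C5 carries O6 as a carbonyl oxygen. A chlorine sits on the ring carbon two atoms along from N1, with one ring carbon between them. The second molecule is plain water, `O`. The full change as drawn is `Clc1c[nH:1][c:5](=[O:6])cn1.[OH2:4]>>Clc1c[n:1][c:5]([OH:6])cn1.[OH2:4]`.

The step drawn here, read from left to right, is a tautomerisation by a 1,3-proton shift over one relay molecule.

Here partner A is `[O:6]=[c:5]1cnc(Cl)c[nH:1]1`, which bears N1, C5, O6 and H1, and partner B is `[OH2:4]`, which bears H4 and O4. The drawing tells us what has to move: H1 leaves N1 and lands on O4, and H4 leaves O4 and lands on O6. So H1-O4 and O6-H4 form, H1-N1 and O4-H4 break, and C5-O6 drops to a single bond. That leaves several questions open. Does the water molecule pick up H1 and hand over H4 in a single move, or does the path stop somewhere on the way? How far has each bond come at the top of the climb? Which partner gives electrons?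

The optimised transition state has 1.14 Å for H1-O4 and 1.40 Å for O6-H4 and 1.41 Å for H1-N1 and 1.10 Å for O4-H4 at the transition state. To judge progress, note that bond orders are Wiberg bond orders in the IAO basis and charges are IAO charges, at B3LYP-D3(BJ)/ma-def2-SVP (with p functions on hydrogen). On the side of H1, H1-O4 has covered 60% of the way to its product bond order at the transition state, and H1-N1 has covered 59% of the way to its product bond order. On the side of H4, O6-H4 has covered 34% of the way to its product bond order, and O4-H4 has covered 34% of the way to its product bond order.

Is there a stopover between the two transfers? Along the path the bonds change in one stage, and along the path O6-H4 and O4-H4 change together. Where does the transition state lie between reactant and product? This is a central transition state, and on average the four forming and breaking bonds stand at 47% of their change in bond order at the transition state.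

Now the electrons. The gap from the HOMO of partner B to the LUMO of partner A at B3LYP-D3(BJ)/ma-def2-SVP (with p functions on hydrogen), 6.4 eV, is smaller than the gap from the HOMO of partner A to the LUMO of partner B at B3LYP-D3(BJ)/ma-def2-SVP (with p functions on hydrogen), 7.9 eV. In the charges, partner B has given up 0.15 e of charge at the transition state, and partner A has taken up 0.15 e of charge at the transition state.

That leaves the energy, the number a synthetic chemist asks for. For this, the setting, unless another is named: electronic energy, ωB97M-V/def2-TZVP//B3LYP-D3(BJ)/ma-def2-SVP (with p functions on hydrogen), a conductor-like polarizable continuum model of water; a barrier is measured from the separated molecules; the geometries were optimised in that medium too. The climb comes out as a barrier above the separated molecules, in electronic energy at ωB97M-V/def2-TZVP//B3LYP-D3(BJ)/ma-def2-SVP (with p functions on hydrogen) in a conductor-like polarizable continuum model of water that comes to 9.6 kcal/mol. And where does the step end? The calculation places it at a reaction energy of 1.1 kcal/mol between the separate, relaxed molecules of the two sides, in electronic energy at ωB97M-V/def2-TZVP//B3LYP-D3(BJ)/ma-def2-SVP (with p functions on hydrogen) in a conductor-like polarizable continuum model of water.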